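The step is drawn as `CO[C:2]([O:3][C@H:6](c1cccnc1)[CH:4]=[CH2:5])=[CH2:8]>>CO[C:2](=[O:3])[CH2:8][CH2:5]/[CH:4]=[CH:6]/c1cccnc1`. On the left, C2 carries a methoxy group, the oxygen O3 and a double bond to the methylene end C8. O3 leads on to C6, a stereocentre that bears one hydrogen, a pyridine ring and a vinyl group made up of C4 and its methylene end C5. The pyridine ring is joined through the carbon next but one to its nitrogen. On the right, the same atoms stand in a different order. C2 now belongs to an ester group, with the methoxy group and a double bond to O3. C8 and C5 are two methylene groups joined to each other, and C4 and C6 share a double bond, drawn trans, with the pyridine ring still on C6.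

Reading the two sides against each other, C8-C5 forms and O3-C6 breaks. C2-O3 rises to a double bond, as does C6-C4, while C8-C2 and C4-C5 each drop to a single bond. As drawn, from left to right, this step is a Claisen-type [3,3]-sigmatropic rearrangement of an allyl vinyl or allyl aryl ether, sulfide or amine.

The saddle point and the minima on both sides were optimised at B3LYP-D3(BJ)/def2-SVP, and every other level in this discussion is a single point on those geometries. At the saddle point the reacting atoms C8, C2, O3, C6, C4 and C5 form a ring of six atoms, in a chair. What remains open can be put as questions. How high is the barrier to this saddle point? What does the reaction energy come to? How far do these numbers differ from level to level?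

Here the level is B3LYP-D3(BJ)/def2-SVP in the gas phase, energies are told in electronic energy and a barrier is measured from the reactant at its lowest located minimum, save where something else is named. The calculation gives a barrier of 17.7 kcal/mol in electronic energy above the reactant at its lowest located minimum at B3LYP-D3(BJ)/def2-SVP in the gas phase. Across the whole step, from left to right, it finds a reaction energy that comes to -39.0 kcal/mol in electronic energy between the reactant and the product, each at its lowest located minimum at B3LYP-D3(BJ)/def2-SVP in the gas phase.

What follows concerns this one saddle point and passes no judgement among the levels. The first single point returns a barrier of 23.6 kcal/mol in electronic energy above the reactant at its lowest located minimum at M06-2X/6-31G(d)//B3LYP-D3(BJ)/def2-SVP in the gas phase. For the step as a whole, the same single points yield a reaction energy that comes to -38.3 kcal/mol in electronic energy between the reactant and the product, each at its lowest located minimum at M06-2X/6-31G(d)//B3LYP-D3(BJ)/def2-SVP in the gas phase. Going from B3LYP-D3(BJ)/def2-SVP to M06-2X/6-31G(d)//B3LYP-D3(BJ)/def2-SVP, in electronic energy in the gas phase, raises the barrier, counted from the reactant at its lowest located minimum, by 5.9 kcal/mol.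

The next single point changes the basis set alone. Here the saddle point stands at a barrier of 23.4 kcal/mol in electronic energy above the reactant at its lowest located minimum at M06-2X/6-311+G(d,p)//B3LYP-D3(BJ)/def2-SVP in the gas phase. The two ends of the step are separated by a reaction energy that comes to -37.2 kcal/mol in electronic energy between the reactant and the product, each at its lowest located minimum at M06-2X/6-311+G(d,p)//B3LYP-D3(BJ)/def2-SVP in the gas phase. Going from B3LYP-D3(BJ)/def2-SVP to M06-2X/6-311+G(d,p)//B3LYP-D3(BJ)/def2-SVP, in electronic energy in the gas phase, raises the barrier, counted from the reactant at its lowest located minimum, by 5.7 kcal/mol.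

The last single point brings another functional and another basis set. It returns a barrier of 22.9 kcal/mol in electronic energy above the reactant at its lowest located minimum at ωB97M-V/def2-TZVP//B3LYP-D3(BJ)/def2-SVP in the gas phase. The two ends of the step are now separated by a reaction energy that comes to -37.8 kcal/mol in electronic energy between the reactant and the product, each at its lowest located minimum at ωB97M-V/def2-TZVP//B3LYP-D3(BJ)/def2-SVP in the gas phase. Going from B3LYP-D3(BJ)/def2-SVP to ωB97M-V/def2-TZVP//B3LYP-D3(BJ)/def2-SVP, in electronic energy in the gas phase, raises the barrier, counted from the reactant at its lowest located minimum, by 5.2 kcal/mol.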